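I start from the drawing: `FC(F)(F)[C:1]#[N+:9][O-:8].CO[C:5]1=[CH:3]CCCC1=O>>CO[C@@:5]12C(=O)CCC[C@@H:3]1[C:1](C(F)(F)F)=[N:9][O:8]2`. The forecaster's first thought: the trifluoromethyl group on C1 would withdraw electron density strongly. That should make the whole dipole poor in electrons and C1 especially electrophilic.

As drawn, from left to right, this step is a 1,3-dipolar cycloaddition of a nitrile oxide to an alkene. Partner A is `[O-:8][N+:9]#[C:1]C(F)(F)F`, which bears C1, O8 and N9, and partner B is `CO[C:5]1=[CH:3]CCCC1=O`, which bears C3 and C5.

I read the rest off the structures. C5 bears the methoxy group and is bonded to the ring carbonyl carbon. C3 is the other end of the ring double bond and carries one hydrogen. Two bonds must form, C1-C3 and O8-C5. A new ring of five atoms closes onto the six-membered ring.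

Back to the forecast. The forecaster argued that the methoxy group would push electron density through the double bond onto C3. It concluded that C1 would take C3 and that O8 would take C5. The forecaster reasoned that the two substituents on C5 would hinder the approach of O8. It expected a markedly asynchronous transition state, with C1-C3 well advanced and O8-C5 still long. Both forming bonds should still be long at that point, and the forecaster judged the ring to be largely shaped. It concluded that the transition state would be central. For the cost, the forecaster assumed that a favourable orbital match would lower the barrier. It expected the new quaternary centre at C5 and the distortion of both partners to resist. The forecaster inferred a barrier above the complex from these two opposing effects.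

Now the calculation. I want the geometry before any energy, so I begin with the shape of the path. The path has a single stage. I go to the saddle point and take the carbon end. The optimised structure has C1-C3 measuring 2.22 Å at the transition state. The forecast of 2.15 Å for C1-C3 came out 0.07 Å too short, which counts as a hit. I turn to the oxygen end and find O8-C5 measuring 2.72 Å. The forecast of 2.45 Å for O8-C5 came out 0.27 Å too short. The closed ring has C1-C3 measuring 1.51 Å at the product end of the path and O8-C5 measuring 1.46 Å.

How far have the bonds come at the saddle point? Bond orders are Wiberg bond orders in the IAO basis and charges are IAO charges, at B3LYP-D3(BJ)/def2-SVP. The new contacts carry a C1-C3 bond order of 0.27 at the transition state and an O8-C5 bond order of 0.09. The bonds already present in the partners carry a C1-N9 bond order of 2.09, a C3-C5 bond order of 1.50 and an O8-N9 bond order of 1.45. C1-C3 has covered 28% of the way to its product bond order, and O8-C5 has covered 10% of the way to its product bond order. The two forming bonds have made 19% of their change in bond order on average. I also note a synchronicity of 0.54 at the transition state. The blind forecast that the transition state would be central does not hold: the transition state is early.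

Energies next. Unless something else is named, an energy here is an electronic energy at ωB97M-V/def2-TZVP on geometries from B3LYP-D3(BJ)/def2-SVP in the gas phase and a barrier is counted from the complex of the two partners.

I begin with the frontier orbitals. Which pairing has the narrower gap? The gap from the HOMO of partner B to the LUMO of partner A at B3LYP-D3(BJ)/def2-SVP, 5.5 eV, is smaller than the gap from the HOMO of partner A to the LUMO of partner B at B3LYP-D3(BJ)/def2-SVP, 6.8 eV. Then the charge. Partner B has given up 0.11 e of charge at the transition state, and partner A has taken up 0.11 e of charge at the transition state.

Now the whole path. The calculation ends the step with a -51.9 kcal/mol reaction energy between the minima at the two ends of the path, in electronic energy at ωB97M-V/def2-TZVP//B3LYP-D3(BJ)/def2-SVP in the gas phase. What does the climb cost each partner? The electronic distortion energy of partner B at B3LYP-D3(BJ)/def2-SVP in the gas phase, 4.8 kcal/mol, is smaller than that of partner A, 13.9 kcal/mol. The balance is plain: the 13.9 kcal/mol of electronic energy to distort partner A, the 4.8 kcal/mol of electronic energy to distort partner B and the electronic interaction energy of -16.4 kcal/mol between them add up to the barrier of 2.3 kcal/mol in electronic energy above the separated molecules at B3LYP-D3(BJ)/def2-SVP in the gas phase.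

One height remains, the one I set out to reach. The calculation gives a barrier of 12.9 kcal/mol above the complex of the two partners, in electronic energy at ωB97M-V/def2-TZVP//B3LYP-D3(BJ)/def2-SVP in the gas phase. The blind forecast of 12.0 kcal/mol for the barrier in electronic energy above the complex of the two partners at ωB97M-V/def2-TZVP//B3LYP-D3(BJ)/def2-SVP in the gas phase came out 0.9 kcal/mol too low, which counts as a hit.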